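Which bonds are made and broken in `COc1cccc[n:9]1.C[C:5]1(C(F)(F)F)[O:7][O:3]1>>COc1cccc[n+:9]1[O-:7].C[C:5](C(F)(F)F)=[O:3]`, and what stands on each side of the step?

As drawn, from left to right, this step is an oxidation of a pyridine at nitrogen to its N-oxide by a dioxirane.

The bond to be made is N9-O7, and the bonds to be broken are O7-O3 and O7-C5. O3-C5 rises to a double bond. The left side holds two neutral molecules. The pyridine is a six-membered ring of five carbons and one nitrogen, and a methoxy group stands on a ring carbon next to the nitrogen. That nitrogen is N9: it is bonded to two ring carbons, the one with the methoxy group and one that bears a single hydrogen, and it carries no hydrogen and no formal charge. The dioxirane is a three-membered ring of one carbon and two oxygens that are bonded to each other. Its carbon is C5, which is bonded to both O7 and O3 and also carries a methyl group and a trifluoromethyl group. O7 passes from this ring to N9. The right side also holds two molecules, and the two oxygens of the dioxirane end up in different ones. In the first, O7 is a terminal atom with N9 as its sole bonded partner; N9 carries a formal positive charge and O7 a formal negative charge. The second is a ketone with C5 as its carbonyl carbon and O3 as its carbonyl oxygen.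

Reaction energies are differences between the separate, relaxed molecules of the two sides; electronic energies in the gas phase are used throughout; the two levels differ in how the energy is computed, not in the structures: the geometries are those of B3LYP-D3(BJ)/def2-SVP. For this step the calculation gives a reaction energy of -24.1 kcal/mol at B3LYP/def2-SVP and of -24.7 kcal/mol at B3LYP-D3(BJ)/def2-SVP: a shift of -0.6 kcal/mol. Among the 36 steps counted for this class, the shift has its median at -0.7 kcal/mol; -1.3 kcal/mol to -0.3 kcal/mol holds eight of ten; among those counted, this step lies inside that span. On a further step of the class, its reaction energy at B3LYP/def2-SVP less 0.7 kcal/mol stands for the one at B3LYP-D3(BJ)/def2-SVP, give or take 0.6 kcal/mol (how far that span reaches from its median); it is the shift's spread that the margin measures: how near either level comes to the true value is another matter; in this class the margin exceeds half of the median shift (0.6 kcal/mol against 0.7 kcal/mol): eight of ten counted steps shift the same way, by anything from -1.3 kcal/mol to -0.3 kcal/mol, so the rule gives the direction rather than the size. This step by the rule: -24.1 kcal/mol less 0.7 kcal/mol comes to -24.8 kcal/mol, against -24.7 kcal/mol at B3LYP-D3(BJ)/def2-SVP; the two values lie 0.1 kcal/mol apart, inside the margin; the rule aside, 0.6 kcal/mol separates the value at B3LYP/def2-SVP from the value at B3LYP-D3(BJ)/def2-SVP.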